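`C[B@H-:5](c1cccc([N+](=O)[O-])c1)[N+:1](C)=[CH2:4]`

A: Take the left side first. B5 carries a methyl group, a phenyl ring with a nitro group meta to the boron, and H5, and it bears a formal negative charge. Its neighbour N1 bears the formal positive charge, carries a methyl group and is drawn double to C4, a methylene end.

B: And the reaction as drawn?

A: Here it is: `C[B@H-:5](c1cccc([N+](=O)[O-])c1)[N+:1](C)=[CH2:4]>>C[B:5](c1cccc([N+](=O)[O-])c1)[N:1](C)[CH3:4]`

B: What changes between the two sides?

A: On the right the former H5 sits on C4, which is now a methyl group, and N1 carries two methyl groups. B5 keeps its methyl group and its ring, and neither B5 nor N1 bears a formal charge. The bond B5-H5 breaks, H5-C4 forms, and C4-N1 drops to a single bond. The step drawn here, read from left to right, is a hydride shift from boron to carbon in the Lewis adduct of a borane and an imine. The step starts from the Lewis adduct of the borane and the imine, and the B-N bond stays; the saddle point and the path are computed here for that adduct alone, in the gas phase.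

B: Where do the structures come from?

A: The saddle point and the minima on both sides were optimised at B3LYP-D3(BJ)/def2-SVP, and every other level here is a single point on those structures.

B: Then two things are open. How high does the saddle point stand above the adduct? And how far does that number differ from one level to the next?

A: Let us fix the terms. Unless something else is named, an energy here is an electronic energy at B3LYP-D3(BJ)/def2-SVP in the gas phase and a barrier is counted from the reactant at its lowest located minimum.

B: Start with the shifts. What does B3LYP/def2-SVP do, with the same basis set as the geometry's own level?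

A: Set against B3LYP-D3(BJ)/def2-SVP, B3LYP/def2-SVP//B3LYP-D3(BJ)/def2-SVP moves the barrier, counted from the reactant at its lowest located minimum, by 0.5 kcal/mol: the two values count as about the same; both barriers are in electronic energy in the gas phase.

B: Next, M06-2X/6-31G(d)?

A: Set against B3LYP-D3(BJ)/def2-SVP, M06-2X/6-31G(d)//B3LYP-D3(BJ)/def2-SVP moves the barrier, counted from the reactant at its lowest located minimum, by 0.0 kcal/mol: the two values count as about the same; both barriers are in electronic energy in the gas phase.

B: Then PBE0-D3(BJ)/def2-SVP, and after it the same functional with the basis set changed, PBE0-D3(BJ)/def2-TZVP?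

A: Taking them in turn, set against B3LYP-D3(BJ)/def2-SVP, PBE0-D3(BJ)/def2-SVP//B3LYP-D3(BJ)/def2-SVP lowers the barrier, counted from the reactant at its lowest located minimum, by 1.7 kcal/mol; both barriers are in electronic energy in the gas phase. For the second of the two, set against B3LYP-D3(BJ)/def2-SVP, PBE0-D3(BJ)/def2-TZVP//B3LYP-D3(BJ)/def2-SVP lowers the barrier, counted from the reactant at its lowest located minimum, by 2.0 kcal/mol; both barriers are in electronic energy in the gas phase.

B: Last, ωB97X-D/def2-TZVP?

A: Set against B3LYP-D3(BJ)/def2-SVP, ωB97X-D/def2-TZVP//B3LYP-D3(BJ)/def2-SVP moves the barrier, counted from the reactant at its lowest located minimum, by 0.4 kcal/mol: the two values count as about the same; both barriers are in electronic energy in the gas phase.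

B: Those are differences. What are the barriers themselves, in that same order of levels?

A: In the calculation, one set of structures, the saddle point and the minima on both sides as optimised at B3LYP-D3(BJ)/def2-SVP, gives a barrier in electronic energy above the reactant at its lowest located minimum in the gas phase of 31.3 kcal/mol at B3LYP-D3(BJ)/def2-SVP, 31.8 kcal/mol at B3LYP/def2-SVP, 31.3 kcal/mol at M06-2X/6-31G(d), 29.6 kcal/mol at PBE0-D3(BJ)/def2-SVP, 29.3 kcal/mol at PBE0-D3(BJ)/def2-TZVP and 30.9 kcal/mol at ωB97X-D/def2-TZVP.

B: Now the other end of the path. What lies between the adduct and `CB(c1cccc([N+](=O)[O-])c1)N(C)C`?

A: The step carries a reaction energy of -30.6 kcal/mol between the reactant and the product, each at its lowest located minimum, in electronic energy at B3LYP-D3(BJ)/def2-SVP in the gas phase, alongside a reaction energy of -31.7 kcal/mol between the reactant and the product, each at its lowest located minimum, in electronic energy at B3LYP/def2-SVP//B3LYP-D3(BJ)/def2-SVP in the gas phase. It also carries a reaction energy of -30.7 kcal/mol between the reactant and the product, each at its lowest located minimum, in electronic energy at M06-2X/6-31G(d)//B3LYP-D3(BJ)/def2-SVP in the gas phase and a reaction energy of -31.9 kcal/mol between the reactant and the product, each at its lowest located minimum, in electronic energy at PBE0-D3(BJ)/def2-SVP//B3LYP-D3(BJ)/def2-SVP in the gas phase. Then come a reaction energy of -30.8 kcal/mol between the reactant and the product, each at its lowest located minimum, in electronic energy at PBE0-D3(BJ)/def2-TZVP//B3LYP-D3(BJ)/def2-SVP in the gas phase and a reaction energy of -31.3 kcal/mol between the reactant and the product, each at its lowest located minimum, in electronic energy at ωB97X-D/def2-TZVP//B3LYP-D3(BJ)/def2-SVP in the gas phase.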